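Two methyl groups and a chlorinated benzene ring sit around the reacting atoms in `C/[N:9]=[C:4](\C)[O:5][c:8]1cccc(Cl)c1`, which gives `C[N:9]([C:4](C)=[O:5])[c:8]1cccc(Cl)c1`. The step drawn here, read from left to right, is a Chapman rearrangement.

The molecule on the left is an aryl imidate. N9 carries one methyl group and a double bond to C4. C4 carries the other methyl group and a single bond to O5, and O5 links C4 to C8. C8 is a carbon of the benzene ring, and both ring carbons next to it carry hydrogen. The chlorine stands meta to C8, so it is not on a reacting atom or on either of the ring carbons beside C8. The molecule on the right is an amide. Here C4 has a double bond to O5 and a single bond to N9, and N9 has three carbons on it: C4, the methyl carbon and C8. N9 carries no hydrogen on either side. The new bond on the product side is C8-N9, and C8-O5 is gone: C8 passes from O5 to N9. O5-C4 rises to a double bond, and C4-N9 drops to a single bond. Each side is one molecule, and the two are isomers.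

Each reaction energy is taken between the reactant and the product, each at its lowest located minimum; both levels are run on one set of geometries, from B3LYP-D3(BJ)/def2-SVP; all energies are electronic energies in the gas phase. At B3LYP-D3(BJ)/def2-SVP this step's reaction energy is -20.7 kcal/mol; at B3LYP-D3(BJ)/def2-TZVP it is -19.8 kcal/mol; that is a shift of +0.9 kcal/mol. Over 151 counted steps of this class, the shift has a median of +1.0 kcal/mol, eight of ten from +0.2 kcal/mol to +1.6 kcal/mol; this step is among those counted and lies inside that span. With a further step of this class in hand, the class's rule gives that step's reaction energy at B3LYP-D3(BJ)/def2-TZVP as the one at B3LYP-D3(BJ)/def2-SVP plus 1.0 kcal/mol; 0.8 kcal/mol is the margin, that span's farthest reach from its median; the margin is on the shift between the two levels alone, not on how accurate either level is. Applied to this step, the rule turns -20.7 kcal/mol into -19.7 kcal/mol (plus 1.0 kcal/mol); the value computed at B3LYP-D3(BJ)/def2-TZVP is -19.8 kcal/mol; the two values lie 0.1 kcal/mol apart, inside the margin.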